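Which bonds have to be made and broken in `C=C/[CH:4]=[N+:9](/C)[O-:2].[CH:1]#[CH:7]>>C=C[C@@H:4]1[N:9](C)[O:2][CH:7]=[CH:1]1`? Two bonds form, C4-C1 and O2-C7, and the drawing marks none as breaking. C4-N9 drops to a single bond. C1-C7, a triple bond on the left, stands as a double bond on the right. A sceptic counts the atoms next: the product carries a ring of five atoms, C4, C1, C7, O2 and N9, with a vinyl group on C4 and a methyl group on N9, and the formal charges on N9 and O2 are gone. As drawn, from left to right, this step is a 1,3-dipolar cycloaddition of a nitrone to an alkyne.

What has to be known before any barrier can be trusted as a number? First, where the structures come from. The saddle point and the minima on both sides were optimised at B3LYP-D3(BJ)/def2-SVP, and every other level here is a single point on those geometries. That leaves open questions. How high is the barrier at the level of the geometry itself? What do the other levels give? And how large is the shift from one level to the next?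

Unless the sentence names something else, read every energy as electronic energy at B3LYP-D3(BJ)/def2-SVP in the gas phase and every barrier as measured from the separated molecules. At the level of the geometry, the calculation gives a barrier of 11.3 kcal/mol at B3LYP-D3(BJ)/def2-SVP in the gas phase, in electronic energy, above the separated molecules. The next level keeps the basis set and changes the functional. Its single point yields a barrier of 13.2 kcal/mol at ωB97X-D/def2-SVP//B3LYP-D3(BJ)/def2-SVP in the gas phase, in electronic energy, above the separated molecules. The last level keeps that functional and takes another basis set. There the saddle point stands at a barrier of 16.4 kcal/mol at ωB97X-D/6-311+G(d,p)//B3LYP-D3(BJ)/def2-SVP in the gas phase, in electronic energy, above the separated molecules.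

What about the product side, where both new bonds are complete? The geometry's own level assigns the step a -43.7 kcal/mol reaction energy at B3LYP-D3(BJ)/def2-SVP in the gas phase, in electronic energy, between the separate, relaxed molecules of the two sides. The single point with the shared basis set yields a -49.9 kcal/mol reaction energy at ωB97X-D/def2-SVP//B3LYP-D3(BJ)/def2-SVP in the gas phase, in electronic energy, between the separate, relaxed molecules of the two sides. The last level arrives at a -43.7 kcal/mol reaction energy at ωB97X-D/6-311+G(d,p)//B3LYP-D3(BJ)/def2-SVP in the gas phase, in electronic energy, between the separate, relaxed molecules of the two sides.

Now the barrier once more, with each level held against the level of the geometry, and how large is each shift? Taking the shared basis set, in electronic energy in the gas phase, the change from B3LYP-D3(BJ)/def2-SVP to ωB97X-D/def2-SVP//B3LYP-D3(BJ)/def2-SVP raises the barrier, counted from the separated molecules, by 1.9 kcal/mol. For the remaining level, in electronic energy in the gas phase, the change from B3LYP-D3(BJ)/def2-SVP to ωB97X-D/6-311+G(d,p)//B3LYP-D3(BJ)/def2-SVP raises the barrier, counted from the separated molecules, by 5.1 kcal/mol.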